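`CC(C)=[C:3]=[NH:1].C[CH2:7][CH3:4]`

Bonds to make and break, by label: H7-C3 and H4-N1 to make, C7-H7 and C4-H4 to break, in `CC(C)=[C:3]=[NH:1].C[CH2:7][CH3:4]>>C[CH:7]=[CH2:4].CC(C)=[CH:3][NH2:1]`. The class of this step gathers steps that start from two molecules, drawn from a public data set and recomputed alike, in each of which, as here, a carbon-hydrogen bond forms, a hydrogen-nitrogen bond forms, two carbon-hydrogen bonds break, a carbon-carbon single bond becomes a double bond and a carbon-nitrogen double bond becomes a single bond. The sorting looks at the changing bonds and at which of them share an atom, at nothing beyond in the molecules; the members hold up to 9 non-hydrogen atoms.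

One partner is a ketenimine: C3 carries no hydrogen and stands between two double bonds, one to N1 and one to a carbon with two methyl groups. N1 carries one hydrogen. The other partner is propane, and its reacting atoms are neighbours: C7 is the central carbon, bearing a methyl group and two hydrogens, H7 among them, and C4 is a terminal carbon with three hydrogens, H4 among them. H7 goes from C7 to C3 and H4 goes from C4 to N1, onto the two ends of the N1-C3 double bond. At the saddle point the reacting atoms form a ring of six: C3, N1, H4, C4, C7 and H7. C7-C4 rises to a double bond and N1-C3 drops to a single bond. The products are propene, with two hydrogens on C4 and one on C7, and an enamine, where C3 now bears the former H7 and N1 bears two hydrogens, the former H4 one of them.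

Electronic energies in the gas phase, barriers from the separated molecules; both levels on geometries from B3LYP-D3(BJ)/def2-SVP. At M06-2X/def2-TZVP this step's barrier is 50.6 kcal/mol, at ωB97M-V/def2-TZVP 50.9 kcal/mol: a move by +0.3 kcal/mol. Eight of ten of the 54 steps of its class computed alike show a move between +0.3 kcal/mol and +1.8 kcal/mol, with a median of +1.1 kcal/mol: this step lies at the lower edge of that span. What carries over to a next step computed alike is the barrier at M06-2X/def2-TZVP plus the class's median, with an allowance of 0.8 kcal/mol, as an estimate of the barrier at ωB97M-V/def2-TZVP: in the class itself that held for eight of ten or more of the steps. This step's own two misses: 0.3 kcal/mol with nothing added, 0.8 kcal/mol with the median added (51.7 kcal/mol against 50.9 kcal/mol); the second is within the allowance; on this step the median added makes the miss larger, not smaller. The 54 steps counted include this step.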